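The fluoro member: `c1ccc(O[C:5]([CH:1]=[C:6]=[O:7])=[O:2])cc1.FC[CH:4]=[O:8]>>FC[C@@H:4]1[O:2][C:5](Oc2ccccc2)=[CH:1][C:6](=[O:7])[O:8]1`

The difluoromethyl member: `c1ccc(O[C:5]([CH:1]=[C:6]=[O:7])=[O:2])cc1.FC(F)C[CH:4]=[O:8]>>FC(F)C[C@@H:4]1[O:2][C:5](Oc2ccccc2)=[CH:1][C:6](=[O:7])[O:8]1`

One class holds both reactions shown: taken from left to right as drawn, either one is a [4+2] cycloaddition of an alpha-oxoketene with a carbonyl compound to a 1,3-dioxin-4-one.

One substituent separates the two reactions: on the methylene carbon bonded to C4, the fluoro member carries a fluorine atom and the difluoromethyl member a difluoromethyl group. The left-hand side of each reaction holds two molecules: the phenyl ester of the alpha-oxoketene, in which C1 links the ketene carbon C6 to the ester carbon C5, and an aldehyde with its carbonyl group C4-O8. The right-hand side of each holds one molecule, built on a six-membered ring of O2, C5, C1, C6, O8 and C4. Two bonds are new there: O2-C4 joins the ester carbonyl oxygen to the aldehyde carbon, and C6-O8 joins the ketene carbon to the aldehyde oxygen. No bond between the labelled atoms is gone outright. C4-O8 drops to a single bond, as do O2-C5 and C1-C6, and C5-C1 rises to a double bond. C4, a carbonyl carbon on the left-hand side, is a stereocentre on the right-hand side. The changed group stands not on an atom whose bonds change but on a neighbour of one: on the left-hand side the methylene carbon bearing it is bonded to the aldehyde carbon C4, and on the right-hand side to the ring carbon C4.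

Reaction energies are ranked with their signs, the more negative being the lower, and not ranked at 1.0 kcal/mol or less apart; one definition serves both members: right-hand side less left-hand side, taken between the separate, relaxed molecules of the two sides; in the solvent model no structure is relaxed again: reactants and products stand as optimised in the gas phase; neither the kind of energy nor the level changes: each number is an electronic reaction energy at B3LYP-D3(BJ)/def2-SVP. In the gas phase the reaction energy of the fluoro member is -23.2 kcal/mol and that of the difluoromethyl member -24.3 kcal/mol; the difference comes to 1.1 kcal/mol, and the lower value belongs to the difluoromethyl member. In a conductor-like polarizable continuum model of toluene, -22.8 kcal/mol is computed as the reaction energy of the fluoro member, -23.3 kcal/mol as that of the difluoromethyl member; neither is named as the lower, since 0.5 kcal/mol is too close to call. The difference, the difluoromethyl member's reaction energy less the fluoro member's, is itself a reaction energy: that of a formal exchange, the difluoromethyl member's reaction run forwards and the fluoro member's run backwards. On going from the gas phase to the conductor-like model of toluene the reaction energy of the fluoro member shifts by +0.4 kcal/mol, the one of the difluoromethyl member by +1.0 kcal/mol; that takes the difference from -1.1 kcal/mol to -0.5 kcal/mol: a change of 0.6 kcal/mol. Within the class (824 counted pairs from 468 reactions), the median shift of a reaction energy is 0.9 kcal/mol in size, the median change of a difference 0.3 kcal/mol; eight in ten differences change by 0.6 kcal/mol or less; for the 551 pairs that can be ranked in the gas phase, the ranking in the conductor-like model of toluene is the same in 524, reversed in none and too close to call in 27; this pair was itself counted. If the pair is a new one of this class, no correction is applied: the difference in the gas phase is taken over in the conductor-like model of toluene, and eight times out of ten that misses by 0.6 kcal/mol or less; in 524 of the 551 ranked pairs the lower member stays the same; for a single reaction energy the median shift is 0.9 kcal/mol, two times the difference's 0.3 kcal/mol or more; the counts compare one setting with the other and give no verdict on the continuum model. Held against that rule, this pair's difference changes by 0.6 kcal/mol, within the rule's 0.6 kcal/mol; the difluoromethyl member lies lower in the gas phase, while in the conductor-like model of toluene no lower member can be named.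

How often such an estimate holds was counted on some computed cases of the class; for further cases it may hold less often.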